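Look at the two molecules as drawn, and at what sits on their reacting atoms. Here is the reaction: `Fc1ccc([C:4]#[N+:2][CH2-:7])cc1.FC(F)C[C:9]#[CH:6]>>Fc1ccc([C:4]2=[N:2][CH2:7][C:9](CC(F)F)=[CH:6]2)cc1`. The step drawn here, read from left to right, is a 1,3-dipolar cycloaddition of a nitrile ylide to an alkyne.

What do you have in `[CH2-:7][N+:2]#[C:4]c1ccc(F)cc1`? It is the nitrile ylide, a chain of three atoms: C4, N2 and C7. C4 carries a benzene ring with a fluorine para to it. N2 has the formal plus charge, and C7 is a methylene end with the formal minus charge.

And the other molecule, `[CH:6]#[C:9]CC(F)F`? It is a terminal alkyne. C6 is the end carbon and bears one hydrogen. C9 is the inner alkyne carbon and bears a methylene group, which in turn carries a carbon with two fluorines.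

Which bonds must form? There are two. C4-C6 forms, joining the ring-bearing end of the ylide to the hydrogen-bearing end of the alkyne. C7-C9 forms, joining the methylene end of the ylide to the substituted alkyne carbon. C6-C9, a triple bond in the alkyne, is a double bond in the product.

What do you get? You get `Fc1ccc([C:4]2=[N:2][CH2:7][C:9](CC(F)F)=[CH:6]2)cc1`, with a new five-membered ring of C4, N2, C7, C9 and C6, and a carbon-nitrogen double bond where the ylide had a triple bond. C4 bears the fluorinated benzene ring, C7 is a ring methylene, and C9 bears the difluoroethyl chain. The formal charges are gone.

The two barriers are taken from the separated molecules; one level serves throughout, B3LYP-D3(BJ)/def2-SVP in the gas phase, for geometries and harmonic frequencies too; in this class two molecules meet at the saddle point. A barrier with zero-point energy is the electronic barrier plus the change in the energy that vibrations retain at absolute zero. A correction of +0.6 kcal/mol leads from this step's barrier of 5.5 kcal/mol in electronic energy to 6.1 kcal/mol with zero-point energy. In the 167 steps counted for this class the median correction is +0.9 kcal/mol, four in five from +0.5 kcal/mol to +1.2 kcal/mol; this step's correction lies inside that range. With 0.9 kcal/mol added, the electronic barrier met the barrier with zero-point energy within 0.4 kcal/mol in at least four of five counted steps; the same serves for a further step of the class. 5.5 kcal/mol plus 0.9 kcal/mol makes 6.4 kcal/mol; computed: 6.1 kcal/mol; the gap, 0.3 kcal/mol, lies inside the margin.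

How often such an estimate holds was counted on some computed cases of the class; for further cases it may hold less often.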